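In `C[N:1]=[N+:6]=[N-:4]` the methyl group sits on N1, N6 stands in the middle of the azide chain, and N4 is the bare terminal nitrogen. In `CC(C)C[C:5]#[CH:9]` the isobutyl group sits on C5, and C9 carries a hydrogen. Each end of the azide can meet either alkyne carbon, and the two pairings give a fork. One pairing, `C[N:1]=[N+:6]=[N-:4].CC(C)C[C:5]#[CH:9]>>CC(C)C[c:5]1[n:1](C)[n:6][n:4][cH:9]1`, is the substituted carbon at substituted nitrogen path: N1-C5 forms and N4-C9 forms. In its product `CC(C)C[c:5]1[cH:9][n:4][n:6][n:1]1C` the methyl-bearing N1 and the isobutyl-bearing C5 are ring neighbours. The other pairing, `C[N:1]=[N+:6]=[N-:4].CC(C)C[C:5]#[CH:9]>>CC(C)C[c:5]1[n:4][n:6][n:1](C)[cH:9]1`, is the substituted carbon at terminal nitrogen path: N1-C9 forms and N4-C5 forms. In its product `CC(C)C[c:5]1[cH:9][n:1](C)[n:6][n:4]1` C9 stands between N1 and C5.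

The forecaster reasoned that neither partner would carry a strong donor or acceptor and that small orbital effects would nearly balance between the two pairings. It reasoned that the deciding term would then be the contact between the two substituents. The forecaster pictured the forming N1-C5 bond bringing the isobutyl and methyl groups side by side, and it expected that this would raise the distortion needed to reach the saddle point. The forecaster expected that the other pairing would keep the two groups on opposite sides of the forming ring. The forecaster expected that the substituted carbon at terminal nitrogen path would have the lower barrier.

Here the level is ωB97M-V/def2-TZVP//B3LYP-D3(BJ)/def2-SVP in the gas phase, energies are told in electronic energy and a barrier is measured from the separated molecules, save where something else is named. The blind forecast that the substituted carbon at terminal nitrogen path would have the lower barrier does not hold: the barrier in electronic energy above the separated molecules at ωB97M-V/def2-TZVP//B3LYP-D3(BJ)/def2-SVP in the gas phase on the substituted carbon at substituted nitrogen path, 20.2 kcal/mol, and that on the substituted carbon at terminal nitrogen path, 20.4 kcal/mol, are about the same. Set side by side, the barrier in electronic energy above the separated molecules at ωB97M-V/def2-TZVP//B3LYP-D3(BJ)/def2-SVP in the gas phase of the substituted carbon at terminal nitrogen path and that of the substituted carbon at substituted nitrogen path lie 0.2 kcal/mol apart, which counts as about the same. The substituted carbon at substituted nitrogen path and the substituted carbon at terminal nitrogen path lie too close to name a winner.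

The two products are isomers, with the same ring atoms in a different order. The reaction energy in electronic energy between the separate, relaxed molecules of the two sides at ωB97M-V/def2-TZVP//B3LYP-D3(BJ)/def2-SVP in the gas phase on the substituted carbon at substituted nitrogen path, -75.0 kcal/mol, and that on the substituted carbon at terminal nitrogen path, -75.1 kcal/mol, are about the same.

What of the saddle points themselves? Bond orders are Wiberg bond orders in the IAO basis and charges are IAO charges, at B3LYP-D3(BJ)/def2-SVP. The transition state is early in both paths. For the pair of forming bonds, N4-C9 and N1-C5 are about equally far along at the transition state of the substituted carbon at substituted nitrogen path, and the structure has a synchronicity of 0.93 at the transition state of the substituted carbon at substituted nitrogen path. In the other saddle point, N1-C9 and N4-C5 are about equally far along at the transition state of the substituted carbon at terminal nitrogen path, and the structure has a synchronicity of 0.98 at the transition state of the substituted carbon at terminal nitrogen path. The two paths are about the same in the mean share of their change in bond order that the two forming bonds have made, the charge on N1 and the charge on N4, all at the transition state.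

The alkyne carbons remain to be compared. On these two atoms the calculation finds a charge of 0.00 e on C5 at the transition state of the substituted carbon at substituted nitrogen path and a charge of -0.24 e on C9. The same two atoms on the other path have a charge of -0.04 e on C5 at the transition state of the substituted carbon at terminal nitrogen path and a charge of -0.21 e on C9.

The method used for the geometries gives a further pair of barriers. The barrier in electronic energy above the separated molecules at B3LYP-D3(BJ)/def2-SVP in the gas phase on the substituted carbon at substituted nitrogen path, 14.5 kcal/mol, and that on the substituted carbon at terminal nitrogen path, 14.8 kcal/mol, are about the same.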